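`C1CC(/[N:8]=[CH:1]/[C:6]2=[C:9]([CH3:4])CCC2)C1>>C1CC([NH:8]/[CH:1]=[C:6]2/CCC[C:9]2=[CH2:4])C1`

`c1ccc(/[N:8]=[CH:1]/[C:6]2=[C:9]([CH3:4])CCC2)cc1>>c1ccc([NH:8]/[CH:1]=[C:6]2/CCC[C:9]2=[CH2:4])cc1`

The pair shown is made of two reactions of a single class: each time, from left to right as drawn, a [1,5] sigmatropic shift of hydrogen from a methyl group, cis to the imine carbon and facing the lone pair of nitrogen, to the nitrogen of a 1-azadiene, giving a dienamine.

The cyclobutyl member and the phenyl member share one carbon skeleton with a five-membered ring in it. On the left-hand side of each stands an imine: ring atoms C6 and C9 are joined by a double bond, C9 carries the methyl carbon C4, which holds H4, and C6 carries C1, which is double-bonded to N8. On the right-hand side of each stands the dienamine. H4-N8 is a new bond there, and H4-C4 is lost. Between the two sides, C4-C9 rises to a double bond, C6-C1 rises to a double bond, C9-C6 drops to a single bond, and C1-N8 drops to a single bond. The one group that is changed is a saturated four-membered ring in the cyclobutyl member and a six-membered phenyl ring in the phenyl member. On each side of each reaction this group is bonded through one ring carbon directly to N8, an atom whose bonds change; it lies next to C1 and, on the right-hand side, next to H4. C4 stands four bonds along the chain from N8.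

Neither the level nor the medium changes: each number is a reaction energy at B3LYP-D3(BJ)/def2-SVP in the gas phase; for both members the reaction energy is taken between the reactant and the product, each at its lowest located minimum, right-hand side less left-hand side; a difference of 1.0 kcal/mol or less is too close to call; above that, the lower reaction energy is the more negative or less positive one; neither kind of energy has structures of its own: structures and harmonic frequencies are those of B3LYP-D3(BJ)/def2-SVP; in the free energies the temperature is 298.15 K and each molecule is an ideal gas at 1 atm.

For the reaction energy in electronic energy the calculation returns 6.7 kcal/mol for the cyclobutyl member and 4.8 kcal/mol for the phenyl member; the phenyl member's reaction energy is the lower of the two, by 1.9 kcal/mol.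

In free energy the reaction energy of the cyclobutyl member is 7.8 kcal/mol and that of the phenyl member 5.9 kcal/mol; the difference comes to 1.9 kcal/mol, and the lower value belongs to the phenyl member.

Subtracting the cyclobutyl member's reaction energy from the phenyl member's gives the energy of a formal exchange: the phenyl member's reaction forwards, the cyclobutyl member's backwards.

The step from electronic energy to free energy changes the reaction energy of the cyclobutyl member by +1.1 kcal/mol and that of the phenyl member by +1.1 kcal/mol; the difference is -1.9 kcal/mol both times: unchanged to the tenth.

The count for this class covers 146 pairs built from 120 reactions: signs aside, the median is 1.1 kcal/mol for a reaction energy's shift and 0.5 kcal/mol for a difference's change, and 0.9 kcal/mol bounds the change in eight pairs out of ten; 95 pairs can be ranked in electronic energy, and in free energy the ranking is unchanged in 80, reversed in none and lost, as too close, in 15; the pairs counted for the class include this pair.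

For a pair of the class that was not counted, the difference in electronic energy serves as the estimate in free energy, to within 0.9 kcal/mol eight times out of ten; the lower member stays the lower in 80 of 95 pairs that can be ranked; for a single reaction energy the median shift is 1.1 kcal/mol: at least twice a difference's 0.5 kcal/mol; whether the harmonic treatment is right in itself, these counts do not say.

The rule holds exactly here: the difference is the same to the tenth at both settings; the ranking is the same both times: the phenyl member lies lower in electronic energy and in free energy.

How often such an estimate holds was counted on some computed cases of the class; for further cases it may hold less often.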